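`FC(F)(F)[C:5]1=[C:3](c2ccccc2)[CH2:8][C:2](=[O:9])[CH2:6]1`

Take the two bonds C8-C2 and C6-C2 and find them in this reaction: `FC(F)(F)[C:5]1=[C:3](c2ccccc2)[CH2:8][C:2](=[O:9])[CH2:6]1>>[O+:9]#[C-:2].FC(F)(F)[C:5]([C:3](c1ccccc1)=[CH2:8])=[CH2:6]`. As drawn, from left to right, this step is a cheletropic loss of carbon monoxide from a cyclic ketone to a diene.

What are you looking at on the left? The reactant `[O:9]=[C:2]1[CH2:8][C:3](c2ccccc2)=[C:5](C(F)(F)F)[CH2:6]1` is a five-membered cyclic ketone with one double bond in its ring. Go round it once: the carbonyl carbon C2 carries O9 and has C8 and C6 as its ring neighbours, C8 is joined to C3, C6 is joined to C5, and C3 and C5 share the ring double bond. And on the right? You have two molecules. One is carbon monoxide, `[C-:2]#[O+:9]`, drawn with a triple bond between C2 and O9, a negative formal charge on C2 and a positive formal charge on O9. The other is the open-chain diene `[CH2:8]=[C:3]([C:5](=[CH2:6])C(F)(F)F)c1ccccc1`, whose carbon chain runs C8, C3, C5, C6.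

Now the changes. C8-C2 breaks and C6-C2 breaks, and C2 leaves with O9 as one molecule. Which new bond joins two atoms that were unbonded on the left? None does: C8 and C6 stay apart. What becomes of the bonds between the remaining carbons? C8-C3 rises to a double bond, C5-C6 rises to a double bond, and C3-C5 drops to a single bond. C2-O9, double on the left, is triple on the right. What sits at the reacting atoms? C3 bears a phenyl group and C5 a trifluoromethyl group, while C8 and C6 each carry two hydrogens and become the two methylene ends of the diene.

A reaction energy is the difference between the separate, relaxed molecules of the two sides; one set of geometries, optimised at B3LYP-D3(BJ)/def2-SVP, serves both levels; electronic energies in the gas phase are used throughout. For this step the calculation gives a reaction energy of 32.4 kcal/mol at B3LYP-D3(BJ)/def2-SVP and of 25.4 kcal/mol at B3LYP-D3(BJ)/def2-TZVP: a shift of -7.0 kcal/mol. Over 454 counted steps of this class, the same change of level shifts the reaction energy by -6.3 kcal/mol in the median, by -6.9 kcal/mol to -5.6 kcal/mol in eight of ten; this step, one of those counted, lies under that span. On a further step of the class, the estimate of the reaction energy at B3LYP-D3(BJ)/def2-TZVP is the value at B3LYP-D3(BJ)/def2-SVP less 6.3 kcal/mol, give or take 0.7 kcal/mol, that span's farthest reach from its median; such a margin covers the move from one level to the other and says nothing of the error left at the second. For this step the rule yields 32.4 kcal/mol less 6.3 kcal/mol, that is 26.1 kcal/mol, where B3LYP-D3(BJ)/def2-TZVP gives 25.4 kcal/mol; the difference, 0.7 kcal/mol, is inside the margin; since the margin is the span's longer side, a step beyond the end nearer the median can still lie inside it.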